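Read as drawn, the azide `N#CC[N:1]=[N+:2]=[N-:5]` carries a cyanomethyl group on N1, while N5 is its unsubstituted end. The alkene `[CH2:9]=[C:7](C)S(C)(=O)=O` bears a methyl group and a methylsulfonyl group on C7, and C9 is a plain methylene end. In the product `C[C@:7]1(S(C)(=O)=O)[CH2:9][N:5]=[N:2][N:1]1CC#N` N1 is joined to C7 and N5 to C9, so a five-membered ring closes. The bonds N1-C7 and N5-C9 are new bonds, and C7-C9 and N1-N2 each drop to a single bond.

The forecaster reasoned that the sulfonyl group makes the alkene a good acceptor for the filled orbital of the azide. It reasoned that the cyanomethyl group should weaken the azide as a donor, and that a fully substituted C7 should make the bond to N1 costlier. The barrier was therefore expected to lie somewhat above that of a simpler pair of this type. For the reaction energy, the forecaster argued that one carbon-carbon pi bond and the cumulated pi system of the azide would be traded for two sigma bonds and a nitrogen-nitrogen double bond. It expected a clear release of energy, trimmed somewhat by the substitution at C7.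

A convention comes before any value: energies are given in electronic energy at ωB97M-V/def2-TZVP//B3LYP-D3(BJ)/def2-SVP in the gas phase, unless something else is named, and a barrier is counted from the separated molecules. For this saddle point the calculation finds a barrier of 14.5 kcal/mol in electronic energy above the separated molecules at ωB97M-V/def2-TZVP//B3LYP-D3(BJ)/def2-SVP in the gas phase. On the height of the step, the blind forecast of 20.0 kcal/mol for the barrier in electronic energy above the separated molecules at ωB97M-V/def2-TZVP//B3LYP-D3(BJ)/def2-SVP in the gas phase was 5.5 kcal/mol too high. The two sides of the equation are separated by a reaction energy in electronic energy between the separate, relaxed molecules of the two sides at ωB97M-V/def2-TZVP//B3LYP-D3(BJ)/def2-SVP in the gas phase that comes to -33.6 kcal/mol. The blind forecast of -27.0 kcal/mol for the reaction energy in electronic energy between the separate, relaxed molecules of the two sides at ωB97M-V/def2-TZVP//B3LYP-D3(BJ)/def2-SVP in the gas phase was 6.6 kcal/mol too high.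

The same saddle point can be quoted in other kinds of energy. As a first correction, going from electronic energy to electronic energy with zero-point energy at B3LYP-D3(BJ)/def2-SVP in the gas phase raises the barrier, counted from the separated molecules, by 1.2 kcal/mol. The enthalpy of activation is the difference in enthalpy between the transition state and the chosen starting point, thermal energy of motion included. At that stage, going from electronic energy to enthalpy at B3LYP-D3(BJ)/def2-SVP in the gas phase moves the barrier, counted from the separated molecules, by 0.5 kcal/mol, which counts as about the same. The free energy is the next kind, and there the computed value is a barrier of 29.5 kcal/mol in free energy (harmonic, 1 atm) above the separated molecules at ωB97M-V/def2-TZVP//B3LYP-D3(BJ)/def2-SVP in the gas phase. With the low modes treated differently one obtains a barrier of 29.8 kcal/mol in free energy (low modes after Grimme, 1 atm) above the separated molecules at ωB97M-V/def2-TZVP//B3LYP-D3(BJ)/def2-SVP in the gas phase. Changing the standard state leaves a barrier of 27.6 kcal/mol in free energy (harmonic, 1 M) above the separated molecules at ωB97M-V/def2-TZVP//B3LYP-D3(BJ)/def2-SVP in the gas phase.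

The remaining choice is the starting point of the count. From the other zero the optimised structures yield a barrier of 21.8 kcal/mol in electronic energy above the complex of the two partners at ωB97M-V/def2-TZVP//B3LYP-D3(BJ)/def2-SVP in the gas phase. At the level of the geometries, counted from the complex of the two partners the barrier in electronic energy at B3LYP-D3(BJ)/def2-SVP in the gas phase is 11.5 kcal/mol higher than counted from the separated molecules. Keep basis-set superposition in mind: with a double-zeta basis, partners that sit close use each other's basis functions, so the complex and the saddle point both come out a few kcal/mol too low relative to the separated molecules.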